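Look at the structure first: `Fc1ccc([C:5]([CH2:6][CH2:7][CH:2]=[CH2:3])=[CH2:9])cc1`. C5 carries the fluorophenyl ring, the methylene end C9 by a double bond, and the chain carbon C6. From C6 you walk to C7, then to C2, which is doubly bonded to the methylene end C3. What has to happen to reach `Fc1ccc([C:5](=[CH2:6])[CH2:9][CH2:3][CH:2]=[CH2:7])cc1`? C3-C9 forms and C7-C6 breaks. C2-C7 rises to a double bond, and C6-C5 rises to a double bond. C3-C2 drops to a single bond, and C5-C9 drops to a single bond. At the transition state the reacting atoms form a ring of six atoms, a chair.

What would you say about the energies with no computer at hand? The forecaster reasoned that the aryl group on C5 could take up the partial radical character developing there. It expected the para fluorine to matter little for this. The barrier should therefore come out somewhat below that of the unsubstituted parent diene. For the reaction energy, the forecaster argued that both sides are the same molecule, so that no difference should remain.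

Now you need a convention: the level is ωB97M-V/def2-TZVP//B3LYP-D3(BJ)/def2-SVP in the gas phase and the energies are given in electronic energy, unless something else is named; a barrier is counted from the reactant at its lowest located minimum. For this chair the calculation gives a barrier in electronic energy above the reactant at its lowest located minimum at ωB97M-V/def2-TZVP//B3LYP-D3(BJ)/def2-SVP in the gas phase that comes to 36.7 kcal/mol. On the height of the climb, the blind forecast of 30.0 kcal/mol for the barrier in electronic energy above the reactant at its lowest located minimum at ωB97M-V/def2-TZVP//B3LYP-D3(BJ)/def2-SVP in the gas phase was 6.7 kcal/mol too low. The blind forecast of 0.0 kcal/mol for the reaction energy in electronic energy between the separate, relaxed molecules of the two sides at ωB97M-V/def2-TZVP//B3LYP-D3(BJ)/def2-SVP in the gas phase was exactly right, which counts as a hit.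

Which other numbers can carry the name of barrier for this same saddle point? Take the kind of energy in turn. To begin, going from electronic energy to electronic energy with zero-point energy at B3LYP-D3(BJ)/def2-SVP in the gas phase moves the barrier, counted from the reactant at its lowest located minimum, by 0.0 kcal/mol, which counts as about the same. Next, going from electronic energy to enthalpy at B3LYP-D3(BJ)/def2-SVP in the gas phase moves the barrier, counted from the reactant at its lowest located minimum, by 0.9 kcal/mol, which counts as about the same. Then, going from electronic energy to free energy (harmonic, 1 atm) at B3LYP-D3(BJ)/def2-SVP in the gas phase raises the barrier, counted from the reactant at its lowest located minimum, by 1.5 kcal/mol. With the low modes treated otherwise, you find a barrier in free energy (low modes after Grimme, 1 atm) above the reactant at its lowest located minimum at ωB97M-V/def2-TZVP//B3LYP-D3(BJ)/def2-SVP in the gas phase that comes to 37.7 kcal/mol. The standard state of a free energy for dissolved species is a fixed concentration of each species, in place of the fixed pressure used for a gas. On that footing the computed value is a barrier in free energy (harmonic, 1 M) above the reactant at its lowest located minimum at ωB97M-V/def2-TZVP//B3LYP-D3(BJ)/def2-SVP in the gas phase that comes to 38.2 kcal/mol.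

And what do other levels say on the same geometries? Side by side, with the saddle point and the minima on both sides kept as optimised at B3LYP-D3(BJ)/def2-SVP, the barrier in electronic energy above the reactant at its lowest located minimum in the gas phase comes to 30.2 kcal/mol at B3LYP-D3(BJ)/def2-SVP, 31.8 kcal/mol at B3LYP-D3(BJ)/def2-TZVP, 33.4 kcal/mol at M06-2X/6-311+G(d,p), 34.0 kcal/mol at M06-2X/def2-TZVP and 36.7 kcal/mol at ωB97M-V/def2-TZVP. Against the geometry's own level, going from B3LYP-D3(BJ)/def2-SVP to B3LYP-D3(BJ)/def2-TZVP//B3LYP-D3(BJ)/def2-SVP, in electronic energy in the gas phase, raises the barrier, counted from the reactant at its lowest located minimum, by 1.5 kcal/mol. With another functional, going from B3LYP-D3(BJ)/def2-SVP to M06-2X/6-311+G(d,p)//B3LYP-D3(BJ)/def2-SVP, in electronic energy in the gas phase, raises the barrier, counted from the reactant at its lowest located minimum, by 3.2 kcal/mol. Finally, going from B3LYP-D3(BJ)/def2-SVP to M06-2X/def2-TZVP//B3LYP-D3(BJ)/def2-SVP, in electronic energy in the gas phase, raises the barrier, counted from the reactant at its lowest located minimum, by 3.8 kcal/mol.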